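Take the two partners as you find them on the board, and start with what sits on the reacting atoms. The reaction as drawn is `C/[N+:2]([O-:4])=[CH:7]/c1ccc(Cl)cc1.C/[CH:5]=[CH:3]\C=O>>C[N:2]1[O:4][C@@H:5](C)[C@@H:3](C=O)[C@H:7]1c1ccc(Cl)cc1`. Look at the left-hand partner. Its nitrogen, N2, has a formal plus charge and carries a methyl group and O4, which has the formal minus charge. N2 is doubly bonded to C7, and C7 carries one hydrogen and a benzene ring with a chlorine para to C7. Now look at the right-hand partner, with its double bond C3-C5. C5 carries a methyl group and C3 carries a formyl group. As drawn, from left to right, this step is a 1,3-dipolar cycloaddition of a nitrone to an alkene.

Now read across to the right of the arrow. You see a ring of five atoms, and you can walk round it: N2, O4, C5, C3, C7 and back to N2. The methyl group stays on N2, the chlorophenyl ring on C7, the formyl group on C3 and the methyl group on C5, and the formal charges are gone. Two bonds form, C7-C3 and O4-C5. C7-N2 drops to a single bond, and C3-C5 drops to a single bond. Note the neighbours in the new ring: C3, with its formyl group, is bonded to C7, with its chlorophenyl ring, and C5, with its methyl group, is bonded to O4. The path treated here has an exo transition state, with the C=O of the formyl group s-trans to the reacting double bond C3-C5.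

You need two conventions for what comes. Unless something else is named, an energy here is an electronic energy at B3LYP-D3(BJ)/def2-SVP in the gas phase and a barrier is counted from the complex of the two partners. By bond order is meant the Wiberg bond order in the IAO basis.

Now follow the path from the reactant end. Where does the transition state lie? The transition state comes at 57% of the stretch of the path in which the bonds change. How far have the bond changes come there? Judged by how far the bond changes have come at the transition state, 45% on average (under 40% early, over 60% late), the transition state is central; the per cent of the stretch says where it lies on the way, which is another measure. The path has a single stage.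

Where do C7-C3 and O4-C5 stand at that saddle point? The point at 57% of the stretch of the path in which the bonds change has an electronic energy at B3LYP-D3(BJ)/def2-SVP in the gas phase of 17.0 kcal/mol above the complex of the two partners, with 2.24 Å for C7-C3 (bond order 0.34), 1.90 Å for O4-C5 (0.48). How high is the barrier for you to cross, then? The calculation gives a barrier of 17.0 kcal/mol above the complex of the two partners, in electronic energy at B3LYP-D3(BJ)/def2-SVP in the gas phase, next to a barrier of 18.0 kcal/mol above the complex of the two partners, in electronic energy at ωB97M-V/def2-TZVP//B3LYP-D3(BJ)/def2-SVP in the gas phase.

What do C7-C3 and O4-C5 look like on the far side of the saddle point? The point at 96% of the stretch of the path in which the bonds change has an electronic energy at B3LYP-D3(BJ)/def2-SVP in the gas phase of 2.7 kcal/mol below the complex of the two partners, with 1.74 Å for C7-C3 (bond order 0.83), 1.51 Å for O4-C5 (0.87). From the point at 96% of that stretch the energy has 6.3 kcal/mol yet to fall to the minimum at the product end of the path. The step comes with a reaction energy that comes to -9.0 kcal/mol between the minima at the two ends of the path, in electronic energy at B3LYP-D3(BJ)/def2-SVP in the gas phase. This step's reaction energy is better taken from ωB97M-V/def2-TZVP, which on the same geometries gives -18.7 kcal/mol.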